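In `COC(=O)CC[c:8]1[n:7][n:2][n:3](C)[n:4]1>>COC(=O)CC[C:8]#[N+:4][N-:3]C.[N:7]#[N:2]`, a methyl group sits on the ring nitrogen N3, and the ring carbon C8 carries a chain of two methylene groups that ends in a methyl ester. As drawn, from left to right, this step is a loss of dinitrogen from a 2-substituted tetrazole to a nitrile imine. The reactant, `COC(=O)CC[c:8]1[n:7][n:2][n:3](C)[n:4]1`, is a five-membered ring of four nitrogen atoms and one carbon atom, joined in the sequence C8, N7, N2, N3, N4 and back to C8. N3 stands between N2 and N4 and is the one ring nitrogen with a substituent, while N2, N4 and N7 carry none. No ring atom carries hydrogen; the hydrogens of the molecule lie in the methyl group on N3, the two methylene groups and the methoxy group of the ester. Two ring bonds break, C8-N7 and N3-N2, and this cuts the ring into two fragments. One fragment is the pair N2 and N7, drawn as dinitrogen, `[N:7]#[N:2]`, with a triple bond N2-N7. The other is the open chain `C[N-:3][N+:4]#[C:8]CCC(=O)OC`, in which C8-N4 is a new triple bond, N4 bears a formal positive charge and N3 a formal negative charge. C8 now has two neighbours, N4 and the adjacent methylene carbon. The class here is one where one molecule passes through the saddle point; the barriers stand above the reactant at its lowest located minimum, and B3LYP-D3(BJ)/def2-SVP supplied energies, geometries and harmonic frequencies, for an ideal gas at 298.15 K and 1 atm. The Gibbs free energy of activation is the electronic barrier plus the changes in zero-point energy and thermal enthalpy, plus the entropy term, which is minus the temperature times the change in entropy. The correction of -4.7 kcal/mol carries this step's electronic barrier, 45.0 kcal/mol, to the barrier in free energy, 40.3 kcal/mol. The entropy term alone comes to -1.6 kcal/mol: a single molecule keeps its translation and nearly all its rotation on the way to the saddle point. The median of the corrections over 274 counted steps of this class is -4.7 kcal/mol; between -5.1 kcal/mol and -4.1 kcal/mol lie four of five; the step told here lies inside that range. Expect a further step's barrier in free energy to be its electronic barrier less 4.7 kcal/mol, with a margin of 0.6 kcal/mol, as in at least four of five counted steps of the class. Applied here the rule yields 40.3 kcal/mol, the calculation 40.3 kcal/mol; that leaves 0.0 kcal/mol, which is inside the margin.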